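I start with what is drawn. One partner is `[O:7]=[N+:6]=[CH-:4]`: a chain of three atoms, carbon C4, nitrogen N6, oxygen O7. C4 carries one hydrogen and the formal negative charge. N6 carries the formal positive charge. O7 is the open end. The other partner is `O=[C:8]=[NH:2]`. Its carbon C8 sits between an oxygen and N2, and N2 carries one hydrogen.

The product is `O=[c:8]1[cH:4][n:6][o:7][nH:2]1`, a ring of five atoms as drawn, with the carbonyl oxygen kept outside on C8. I trace the ring: C8, C4, N6, O7, N2, back to C8. Two of these links are absent in the starting molecules. C8-C4 forms. N2-O7 forms. That is all the joining I need. The carbonyl group of the second partner stays a bystander. At the saddle point the reacting atoms form a ring of five atoms.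

The geometries come from B3LYP-D3(BJ)/def2-SVP. The other levels are single points on those same structures. What I want to know: how high is the barrier? And what does each of the other levels do to it?

I fix the convention before any energy: energies are given in electronic energy at B3LYP-D3(BJ)/def2-SVP in the gas phase, unless something else is named, and a barrier is counted from the separated molecules.

I take the shifts in turn, beginning with the level that keeps the basis set. Set against B3LYP-D3(BJ)/def2-SVP, B3LYP/def2-SVP//B3LYP-D3(BJ)/def2-SVP raises the barrier, counted from the separated molecules, by 3.4 kcal/mol, both in electronic energy in the gas phase. Next level. Set against B3LYP-D3(BJ)/def2-SVP, M06-2X/def2-TZVP//B3LYP-D3(BJ)/def2-SVP raises the barrier, counted from the separated molecules, by 11.8 kcal/mol, both in electronic energy in the gas phase. And the remaining one. Set against B3LYP-D3(BJ)/def2-SVP, ωB97M-V/def2-TZVP//B3LYP-D3(BJ)/def2-SVP raises the barrier, counted from the separated molecules, by 7.5 kcal/mol, both in electronic energy in the gas phase.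

Now the barriers themselves, in the same order. The geometry's own level yields a 35.8 kcal/mol barrier in electronic energy above the separated molecules at B3LYP-D3(BJ)/def2-SVP in the gas phase. Then I note a 39.2 kcal/mol barrier in electronic energy above the separated molecules at B3LYP/def2-SVP//B3LYP-D3(BJ)/def2-SVP in the gas phase. The third entry is a 47.6 kcal/mol barrier in electronic energy above the separated molecules at M06-2X/def2-TZVP//B3LYP-D3(BJ)/def2-SVP in the gas phase. The fourth entry is a 43.3 kcal/mol barrier in electronic energy above the separated molecules at ωB97M-V/def2-TZVP//B3LYP-D3(BJ)/def2-SVP in the gas phase.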